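`COC(=O)[CH:5]=[N+:3]=[N-:9].C[C:8]#[C:1]c1ncco1`

This case rests on what sits at the reacting atoms of two partners. In the diazo compound, C5 carries one hydrogen and a methyl ester group and is joined to N3, which bears the formal positive charge, while the terminal N9 bears the formal negative charge. In the alkyne, C8 carries a methyl group and C1 carries an oxazole ring, attached through the ring carbon that stands between its oxygen and its nitrogen. The two ends of the triple bond thus carry different groups. The reaction as drawn is `COC(=O)[CH:5]=[N+:3]=[N-:9].C[C:8]#[C:1]c1ncco1>>COC(=O)[C@@H:5]1[N:3]=[N:9][C:8](C)=[C:1]1c1ncco1`.

As drawn, from left to right, this step is a 1,3-dipolar cycloaddition of a diazo compound to an alkyne.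

Two bonds form: C5-C1 joins the ester-bearing carbon to the oxazole-bearing carbon, and N9-C8 joins the terminal nitrogen to the methyl-bearing carbon. The new ring runs through C5, N3, N9, C8 and C1. In the drawn product C5 is a saturated carbon that keeps its hydrogen and its ester group, and C5-N3 drops to a single bond. C1-C8 is drawn as a double bond where the alkyne has a triple bond. The oxazole ring and the ester group stand outside the new ring. What the drawing leaves open is how high the path climbs and where along it the transition state lies.

The level is B3LYP-D3(BJ)/def2-SVP in the gas phase and the energies are given in electronic energy, unless something else is named; a barrier is counted from the complex of the two partners. Bond orders are Wiberg bond orders in the IAO basis and charges are IAO charges. Attention belongs on C5-C1 and N9-C8: at 24% of the stretch of the path in which the bonds change the electronic energy at B3LYP-D3(BJ)/def2-SVP in the gas phase is 23.2 kcal/mol above the complex of the two partners, with C5-C1 at 2.36 Å (bond order 0.18), N9-C8 at 2.32 Å (0.19).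

Where does the transition state lie? The transition state comes at 34% of the stretch of the path in which the bonds change. How high does it stand? The calculation has a barrier in electronic energy above the complex of the two partners at B3LYP-D3(BJ)/def2-SVP in the gas phase that comes to 24.4 kcal/mol. Beside it stands a barrier in electronic energy above the complex of the two partners at ωB97M-V/def2-TZVP//B3LYP-D3(BJ)/def2-SVP in the gas phase that comes to 25.2 kcal/mol. How far have C5-C1 and N9-C8 come at that saddle point? The two forming bonds have made 28% of their change in bond order at the transition state, on average: by that measure (under 40% early, over 60% late) it is early; where it lies on the way, in per cent of the stretch, is another measure. Along the path the bonds change in one stage. At the transition state the reacting atoms form a ring of five atoms, and the ester carbonyl group on C5 is s-trans, with its oxygen on the side of its bond to C5 away from the double bond C5-N3.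

On the other side of the saddle point, the eye returns to C5-C1 and N9-C8: at 97% of the stretch of the path in which the bonds change the electronic energy at B3LYP-D3(BJ)/def2-SVP in the gas phase is 24.5 kcal/mol below the complex of the two partners, with C5-C1 at 1.56 Å (bond order 0.95), N9-C8 at 1.52 Å (1.02). The point at 97% of that stretch is not the path's end: its energy stands 15.7 kcal/mol above the minimum at the product end of the path. The step has a -40.2 kcal/mol reaction energy in electronic energy between the minima at the two ends of the path at B3LYP-D3(BJ)/def2-SVP in the gas phase.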